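`C[C:7]#[N+:2][O-:9].COC(=O)[C:1](F)=[CH2:8]`

Two bonds have to be made: C7-C1 forms between the nitrile oxide carbon and the fluorine-bearing alkene carbon, and O9-C8 forms between the oxide oxygen and the methylene end. No bond is broken outright. In the drawn structures the C7-N2 triple bond drops to a double bond, and the C1-C8 double bond drops to a single bond. The two molecules are `C[C:7]#[N+:2][O-:9]`, in which C7 carries a methyl group and N2 and O9 carry the formal charges, and `[CH2:8]=[C:1](F)C(=O)OC`, in which C1 carries both the fluorine atom and the methyl ester group. With labels the whole step is `C[C:7]#[N+:2][O-:9].COC(=O)[C:1](F)=[CH2:8]>>COC(=O)[C@:1]1(F)[C:7](C)=[N:2][O:9][CH2:8]1`. The product `COC(=O)[C@@:1]1(F)[CH2:8][O:9][N:2]=[C:7]1C` contains one ring, in which C1 is joined to C7 and to C8, and O9 stands between C8 and N2; C1 has become a stereocentre with four different neighbours.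

At the saddle point the reacting atoms form a ring of five atoms, and the ester carbonyl group is s-cis to the reacting C1-C8 double bond. The saddle point and the minima on both sides of it were optimised at B3LYP-D3(BJ)/def2-SVP in the gas phase. Every other level enters as a single point on those same structures.

Three questions are open. How high is the barrier at the level of the geometries? What does each of the other levels make of it? How far does each of these numbers differ from that of the geometries' own level?

A convention comes before any energy: unless something else is named, an energy here is an electronic energy at B3LYP-D3(BJ)/def2-SVP in the gas phase, and a barrier is counted from the separated molecules. For the addition of the two molecules, the calculation finds that the barrier in electronic energy above the separated molecules in the gas phase, always with the saddle point and the minima on both sides as optimised at B3LYP-D3(BJ)/def2-SVP, comes to 9.7 kcal/mol at B3LYP-D3(BJ)/def2-SVP, 8.3 kcal/mol at B3LYP-D3(BJ)/6-31G(d), 9.8 kcal/mol at PBE0-D3(BJ)/def2-SVP and 12.1 kcal/mol at PBE0-D3(BJ)/def2-TZVP.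

The energy of the whole step is taken next, in the same order of levels. At the level of the geometries the ring closure has a reaction energy in electronic energy between the separate, relaxed molecules of the two sides at B3LYP-D3(BJ)/def2-SVP in the gas phase that comes to -38.9 kcal/mol. The single points with the other basis set give a reaction energy in electronic energy between the separate, relaxed molecules of the two sides at B3LYP-D3(BJ)/6-31G(d)//B3LYP-D3(BJ)/def2-SVP in the gas phase that comes to -42.5 kcal/mol. The third level yields a reaction energy in electronic energy between the separate, relaxed molecules of the two sides at PBE0-D3(BJ)/def2-SVP//B3LYP-D3(BJ)/def2-SVP in the gas phase that comes to -44.9 kcal/mol. The fourth level comes out with a reaction energy in electronic energy between the separate, relaxed molecules of the two sides at PBE0-D3(BJ)/def2-TZVP//B3LYP-D3(BJ)/def2-SVP in the gas phase that comes to -42.8 kcal/mol.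

The shifts of the barrier against the geometries' own level remain, again level by level. For the second level, in electronic energy in the gas phase, the change from B3LYP-D3(BJ)/def2-SVP to B3LYP-D3(BJ)/6-31G(d)//B3LYP-D3(BJ)/def2-SVP lowers the barrier, counted from the separated molecules, by 1.3 kcal/mol. For the third, in electronic energy in the gas phase, the change from B3LYP-D3(BJ)/def2-SVP to PBE0-D3(BJ)/def2-SVP//B3LYP-D3(BJ)/def2-SVP moves the barrier, counted from the separated molecules, by 0.2 kcal/mol, which counts as about the same. For the fourth, in electronic energy in the gas phase, the change from B3LYP-D3(BJ)/def2-SVP to PBE0-D3(BJ)/def2-TZVP//B3LYP-D3(BJ)/def2-SVP raises the barrier, counted from the separated molecules, by 2.4 kcal/mol.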